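Look first at what sits on the reacting atoms in this step: `O=[C:7]1[CH2:3][CH2:8][N:9]1c1ccc(F)cc1>>O=[C:7]=[N:9]c1ccc(F)cc1.[CH2:3]=[CH2:8]`. As drawn, from left to right, this step is a [2+2] cycloreversion of a beta-lactam to an alkene and an isocyanate.

What do you have on the left? The reactant `O=[C:7]1[CH2:3][CH2:8][N:9]1c1ccc(F)cc1` is a four-membered ring. C7 is the carbonyl carbon of that ring, bonded to its oxygen, to N9 and to C3. N9 is the ring nitrogen, and outside the ring it carries a phenyl group with a fluorine para to the nitrogen. C3 and C8 are methylene carbons, each with two hydrogens; they are bonded to each other, and C8 is also bonded to N9.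

And on the right? You find two separate molecules. One is the isocyanate `O=[C:7]=[N:9]c1ccc(F)cc1`, in which C7 is doubly bonded to its oxygen and to N9. The other is ethene `[CH2:3]=[CH2:8]`, built from C3 and C8 alone.

Which bonds are gone? C3-C7 and C8-N9 have no atom in common, and each of them breaks. What is new on the product side? C3-C8 rises to a double bond, and N9-C7 rises to a double bond.

The energies are electronic, in the gas phase; the geometries come from B3LYP-D3(BJ)/def2-SVP and stay the same at both levels; reaction energies are differences between the separate, relaxed molecules of the two sides. From B3LYP/def2-SVP to B3LYP-D3(BJ)/def2-SVP this step's reaction energy goes from 15.9 kcal/mol to 20.8 kcal/mol, a shift of +4.9 kcal/mol. Over 46 counted steps of this class, shifts run from +4.4 kcal/mol to +6.2 kcal/mol in eight cases of ten, with a median of +5.2 kcal/mol; among those counted, this step lies inside that span. As to a further step of the class, add 5.2 kcal/mol to its reaction energy at B3LYP/def2-SVP to estimate the one at B3LYP-D3(BJ)/def2-SVP, usually to within 1.0 kcal/mol (how far the span above reaches from its median); that margin is on the change of level alone. For this step the rule yields 15.9 kcal/mol plus 5.2 kcal/mol, that is 21.1 kcal/mol; the value computed at B3LYP-D3(BJ)/def2-SVP is 20.8 kcal/mol, a gap of 0.3 kcal/mol, inside the margin.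

How often such an estimate holds was counted on some computed cases of the class; for further cases it may hold less often.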